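Look with me at the step as drawn: `c1c2c(ncc(/C=C/c3c(C)ccc([c:7]3)N(C(c3ccc(cc3)CN3CCN(CC3)C)=O)C[CH:6]=[CH2:5])c2)[nH]c1C(OC)=O>>c1cc2N(C[CH:6][CH2:5][c:7]2c(c1C)/C=C/c1cnc2c(cc([nH]2)C(OC)=O)c1)C(=O)c1ccc(cc1)CN1CCN(CC1)C`. What sits on and around the reacting atoms? You find C7 in a benzene ring, where it carries the radical. One ring neighbour of C7 bears the amide nitrogen, and the other bears the alkenyl chain. A methyl group stands on the ring carbon next to the alkenyl-bearing one. The amide nitrogen also carries the allyl group: a methylene, then C6, then the terminal carbon C5, with C6 and C5 double-bonded.

Which end of that double bond does C7 meet? As drawn, C5. In kind, the step is a six-membered ring closure by an aryl radical on an allyl group. Now list the changes for yourself. C5-C7 forms, and C5-C6 falls to a single bond. In the product the radical sits on C6, and the new ring runs through C7, its nitrogen-bearing neighbour, the nitrogen, the methylene, C6 and C5.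

What does the alkene look like in the reactant? There you have C5-C6 of length 1.32 Å at the path's reactant end. And how far apart are the two carbons that bond, at the transition state? The transition state shows C5-C7 of length 2.32 Å at the transition state and C5-C6 measuring 1.35 Å at the transition state. What about the product? Here you read C5-C7 measuring 1.51 Å at the path's end and C5-C6 measuring 1.49 Å at the path's product end.

Now the energies. For these, the measure is gas-phase free energy (298 K and 1 atm, Grimme's treatment of low modes), from the minimum at the start of the path. Behind the coordinates and energies stands a neural network potential named OrbMol v2. How high is the climb? The step has a 6.3 kcal/mol barrier. And where does it finish? The computation yields a reaction energy of -34.7 kcal/mol from the first minimum to the last. The barrier rests on one initial conformer. The potential was trained to match ωB97M-V in def2-TZVPD.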